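In `CCC(=O)[C:9]1=[C:1](C)[C@@H:6]2CC[C@H:2]1[C:8]2=[O:7]>>CCC(=O)[C:9]1=[CH:2]CC[CH:6]=[C:1]1C.[C-:8]#[O+:7]`, the bonds that have to go are C6-C8 and C2-C8, the two links that hold C8 in its one-atom bridge. No bond forms between atoms that were apart. The rest is a change of order: C6-C1 rises to a double bond, C9-C2 rises to a double bond, C1-C9 drops to a single bond, and C8-O7 rises to a triple bond. As drawn, from left to right, this step is a cheletropic loss of carbon monoxide from a cyclic ketone to a diene. The six-membered ring of the reactant survives in the product, with the methyl group on C1 and the propanoyl group on C9 in place, so what leaves is C8 with O7 and nothing else.

What does a sceptic need to know? How high is the saddle point of this step? And what does "how high" mean: above what, in which kind of energy, at which level, in which medium? One saddle point can carry several numbers, all correct, and each one needs those terms named beside it. Here, barriers are counted from the reactant at its lowest located minimum; unless something else is named they are given in electronic energy, in the gas phase, at ωB97M-V/def2-TZVP//B3LYP-D3(BJ)/def2-SVP. For this saddle point the calculation arrives at a barrier in electronic energy above the reactant at its lowest located minimum at ωB97M-V/def2-TZVP//B3LYP-D3(BJ)/def2-SVP in the gas phase that comes to 39.0 kcal/mol.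

Does that number belong to the structures, or to the method laid over them? The test is to hold the geometries still and change the level alone. Keeping the structures of the saddle point and of the minima on both sides as B3LYP-D3(BJ)/def2-SVP gave them, the barrier in electronic energy above the reactant at its lowest located minimum in the gas phase is 36.0 kcal/mol at B3LYP-D3(BJ)/def2-SVP, 35.8 kcal/mol at M06-2X/def2-TZVP, 41.8 kcal/mol at ωB97X-D/6-311+G(d,p) and 39.0 kcal/mol at ωB97M-V/def2-TZVP. How far does each alternative stand from the level that produced the geometries? For one of them, in electronic energy in the gas phase, the change from B3LYP-D3(BJ)/def2-SVP to M06-2X/def2-TZVP//B3LYP-D3(BJ)/def2-SVP moves the barrier, counted from the reactant at its lowest located minimum, by 0.2 kcal/mol, which counts as about the same. For another, in electronic energy in the gas phase, the change from B3LYP-D3(BJ)/def2-SVP to ωB97X-D/6-311+G(d,p)//B3LYP-D3(BJ)/def2-SVP raises the barrier, counted from the reactant at its lowest located minimum, by 5.8 kcal/mol.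

Is the isolated molecule the end of the questioning? A continuum around it is one more thing to test, and two questions sit inside that test: does the choice of model matter, and does the choice of solvent? Begin with one solvent and one model. Going from the gas phase to a conductor-like polarizable continuum model of acetonitrile at B3LYP-D3(BJ)/def2-SVP, in electronic energy, raises the barrier, counted from the reactant at its lowest located minimum, by 1.9 kcal/mol. Now the second model for that solvent. Going from the gas phase to the SMD (solvation model based on density) continuum model of acetonitrile at B3LYP-D3(BJ)/def2-SVP, in electronic energy, raises the barrier, counted from the reactant at its lowest located minimum, by 2.9 kcal/mol. Then comes a second solvent, with the same two models. Going from the gas phase to a conductor-like polarizable continuum model of toluene at B3LYP-D3(BJ)/def2-SVP, in electronic energy, raises the barrier, counted from the reactant at its lowest located minimum, by 1.1 kcal/mol. The companion model answers next. Going from the gas phase to the SMD (solvation model based on density) continuum model of toluene at B3LYP-D3(BJ)/def2-SVP, in electronic energy, raises the barrier, counted from the reactant at its lowest located minimum, by 2.1 kcal/mol.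

One question remains: where do the diene and the carbon monoxide stand against the reactant? The step carries a reaction energy in electronic energy between the minima at the two ends of the path at B3LYP-D3(BJ)/def2-SVP in the gas phase that comes to 11.4 kcal/mol. The path shows a reaction energy in electronic energy between the minima at the two ends of the path at ωB97M-V/def2-TZVP//B3LYP-D3(BJ)/def2-SVP in the gas phase that comes to 8.8 kcal/mol.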